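Student: In this step, which bonds change, and how do I get from one of its reaction energies to the other?

Tutor: Take the drawing as it stands, beginning with the groups on the reacting atoms: `CC(=O)Oc1ccccc1-[n:1]1[n:5][n:3][c:4](C)[n:2]1>>CC(=O)Oc1ccccc1[N-:1][N+:2]#[C:4]C.[N:5]#[N:3]`. As drawn, from left to right, this step is a loss of dinitrogen from a 2-substituted tetrazole to a nitrile imine. The left side is a single molecule, `CC(=O)Oc1ccccc1-[n:1]1[n:5][n:3][c:4](C)[n:2]1`, built on a five-membered ring of four nitrogens and one carbon. N1 carries a benzene ring, and the ring carbon next to that attachment bears an acetyl ester group through its oxygen. C4 carries a methyl group. N5 and N3 stand side by side in the tetrazole ring, with N5 bonded to N1 and N3 bonded to C4. The right side holds two molecules. One is dinitrogen, `[N:5]#[N:3]`, which consists of N5 and N3, with N5-N3 drawn as a triple bond. The other is `C[C:4]#[N+:2][N-:1]c1ccccc1OC(C)=O`, an open chain running from N1 through N2 to C4, with the benzene ring at the N1 end and the methyl group at the C4 end. In it, N1 carries a formal negative charge, N2 carries a formal positive charge, and C4-N2 is drawn as a triple bond. Two bonds break: C4-N3 and N1-N5. No bond on the right joins a pair of atoms that was unbonded on the left. The left side carries no formal charges, and the two charges on the right cancel.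

Both reaction energies are taken between the separate, relaxed molecules of the two sides, the reactant side's energy being taken off the product side's; everything here is at B3LYP-D3(BJ)/def2-SVP in the gas phase, the geometries and harmonic frequencies too; throughout this class one molecule becomes two; each species counts as an ideal gas at 1 atm, 298.15 K. This step has an electronic reaction energy of 20.0 kcal/mol; in free energy it stands at 3.8 kcal/mol: a correction of -16.2 kcal/mol. -13.0 kcal/mol is the entropy term by itself: splitting one molecule into two trades vibration for translation and rotation; the rest of the correction, -3.2 kcal/mol, is zero-point energy and thermal enthalpy. Over all 8,144 computed steps in which one molecule becomes two, whatever their class, none larger than 24 non-hydrogen atoms, the median correction is -15.1 kcal/mol, four in five from -17.1 kcal/mol to -13.3 kcal/mol; so a step of no known class is estimated by its electronic reaction energy less 15.1 kcal/mol, with 2.0 kcal/mol as the margin. That margin comes from the steps counted, most of which lose a small molecule, and does not hold for every class: many steps that split a molecule take off about 18 kcal/mol. -16.5 kcal/mol is the median correction of 274 counted steps of this one class; four in five of them lie from -17.2 kcal/mol to -15.7 kcal/mol; this step lies inside that range. For a further step of the class: take 16.5 kcal/mol off its electronic reaction energy to obtain the one in free energy; margin 0.8 kcal/mol, that range's farthest reach from its median; the margins told here describe the correction's spread, not the reaction energy's accuracy. Worked on this step, the rule by the count of molecules gives 4.9 kcal/mol; computed: 3.8 kcal/mol; 1.1 kcal/mol apart, inside the count's margin of 2.0 kcal/mol. The class's rule, worked likewise: 20.0 kcal/mol less 16.5 kcal/mol gives 3.5 kcal/mol, 0.3 kcal/mol from the computed 3.8 kcal/mol, inside the class's margin of 0.8 kcal/mol; the nearer estimate is the class's.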